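Start with the substituents. In `C[C:6](C(=O)C(F)(F)F)=[CH2:7]` the carbon C6 bears a methyl group and a trifluoroacetyl group, while C7, its partner in the double bond, is a plain methylene end. In `[CH2:3]=[N+:1]=[N-:9]` the chain has three atoms: C3 is a methylene end, N1 stands in the middle with the positive formal charge, and N9 is the terminal nitrogen with the negative formal charge.

Which atoms can meet? The ends of the chain, C3 and N9, must each bond to one end of the double bond, and that allows two pairings. On the path called substituted carbon at nitrogen, C3-C7 and N9-C6 form: `[CH2:3]=[N+:1]=[N-:9].C[C:6](C(=O)C(F)(F)F)=[CH2:7]>>C[C@:6]1(C(=O)C(F)(F)F)[N:9]=[N:1][CH2:3][CH2:7]1`. On the path called substituted carbon at carbon, C3-C6 and N9-C7 form: `[CH2:3]=[N+:1]=[N-:9].C[C:6](C(=O)C(F)(F)F)=[CH2:7]>>C[C@@:6]1(C(=O)C(F)(F)F)[CH2:3][N:1]=[N:9][CH2:7]1`. On both, C3-N1 and the bond between C6 and C7 drop to single bonds, and the product is a ring of five atoms. The two products differ in one thing: whether C6, the carbon with both groups, is bonded to N9 or to C3.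

Which pairing should have the lower barrier? The forecaster reasoned that C3 would be the nucleophilic end of the dipole. It reasoned that C7 would be the electrophilic carbon of the alkene, through conjugation with the trifluoroacetyl group on C6. It thought that N9 would then close onto C6, where a developing partial charge could spread into the ketone. The forecaster argued that the rival pairing would send C3 onto the less electrophilic C6 and reverse the electronic match. The forecaster expected that the substituted carbon at nitrogen path would have the lower barrier. The forecaster also guessed the size of the gap between the two barriers.

Here the level is ωB97M-V/def2-TZVP//B3LYP-D3(BJ)/def2-SVP in the gas phase, energies are told in electronic energy and a barrier is measured from the separated molecules, save where something else is named. On the order of the two barriers, the blind forecast that the substituted carbon at nitrogen path would have the lower barrier holds: the barrier in electronic energy above the separated molecules at ωB97M-V/def2-TZVP//B3LYP-D3(BJ)/def2-SVP in the gas phase on the substituted carbon at carbon path, 12.8 kcal/mol, is higher than that on the substituted carbon at nitrogen path, 8.2 kcal/mol. The blind forecast of 4.0 kcal/mol for the gap by which the substituted carbon at nitrogen path would lie below the other, both barriers taken in electronic energy above the separated molecules at ωB97M-V/def2-TZVP//B3LYP-D3(BJ)/def2-SVP in the gas phase, came out 0.6 kcal/mol too small, which counts as a hit.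

The substituted carbon at nitrogen path is favoured over the substituted carbon at carbon path, of the paths computed: the barrier in electronic energy above the separated molecules at ωB97M-V/def2-TZVP//B3LYP-D3(BJ)/def2-SVP in the gas phase of the substituted carbon at nitrogen path lies 4.6 kcal/mol below that of the substituted carbon at carbon path.

What do the two saddle points look like? At each one the reacting atoms form a ring of five atoms, and the trifluoroacetyl carbonyl stands s-trans. One saddle point has C3-C7 at 2.13 Å and N9-C6 at 2.55 Å at the transition state of the substituted carbon at nitrogen path. The other has C3-C6 at 2.29 Å and N9-C7 at 2.10 Å at the transition state of the substituted carbon at carbon path.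

How far have these new bonds come? For that question, by bond order is meant the Wiberg bond order in the IAO basis, at B3LYP-D3(BJ)/def2-SVP. The transition state is early in both paths. Set side by side, the mean share of their change in bond order that the two forming bonds have made at the transition state of the substituted carbon at nitrogen path, 29%, is smaller than that at the transition state of the substituted carbon at carbon path, 36%.

How evenly is that change shared between the two new bonds? The synchronicity at the transition state of the substituted carbon at nitrogen path, 0.62, is smaller than that at the transition state of the substituted carbon at carbon path, 0.90. At the transition state of the substituted carbon at nitrogen path, N9-C6 is less advanced than C3-C7.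

And the products? The reaction energy in electronic energy between the separate, relaxed molecules of the two sides at ωB97M-V/def2-TZVP//B3LYP-D3(BJ)/def2-SVP in the gas phase on the substituted carbon at carbon path, -34.7 kcal/mol, and that on the substituted carbon at nitrogen path, -34.9 kcal/mol, are about the same.

A second pair of barriers stands beside these: the barrier in electronic energy above the separated molecules at B3LYP-D3(BJ)/def2-SVP in the gas phase on the substituted carbon at nitrogen path, 3.5 kcal/mol, is lower than that on the substituted carbon at carbon path, 8.7 kcal/mol.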